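Which bonds have to be made and broken between the labelled atoms of `Clc1cccc(-c2cn[c:8]([N:3]=[N+:9]=[N-:6])[n:4]c2)c1>>Clc1cccc(-c2cn[c:8]3[n:3][n:9][n:6][n:4]3c2)c1`, and what barrier does the calculation give for this step?

As drawn, from left to right, this step is an azide-tetrazole ring closure.

One bond has to be made, N4-N6, and none has to be broken. The reactant is a pyrimidine, a six-membered ring of four carbons and two nitrogens, and N4 is one of those two nitrogens. C8 stands between N4 and the other ring nitrogen and carries the azide group, a chain of three nitrogens. N3 is the chain atom bonded to C8, N9 is the central atom with a formal positive charge, and N6 is the terminal atom with a formal negative charge. As drawn, C8-N3 is a single bond, N3 is double-bonded to N9, and N9-N6 is a double bond.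

The new N4-N6 bond closes a five-membered ring of C8, N3, N9, N6 and N4, one carbon and four nitrogens, and this tetrazole ring shares C8 and N4 with the six-membered ring. C8-N3 gains double-bond character, and N3-N9 drops to a single bond in the product's Kekulé form. N4 now bears three ring bonds, to C8, to N6 and to its carbon neighbour in the six-membered ring, and the product as drawn has no formal charges. On the ring carbon opposite C8 stands a chlorophenyl group, with its chlorine meta to the bond that joins the two rings; this group holds no labelled atom and is the same on both sides of the arrow.

Electronic energies in the gas phase, barriers from the reactant at its lowest located minimum; both levels on geometries from B3LYP-D3(BJ)/def2-SVP.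

-0.2 kcal/mol: by so much this step's barrier moves from B3LYP-D3(BJ)/def2-SVP, 25.0 kcal/mol, to B3LYP-D3(BJ)/def2-TZVP, 24.8 kcal/mol.

For that change the class's median is -0.1 kcal/mol over 355 steps computed alike; eight of ten lie between -0.5 kcal/mol and +0.7 kcal/mol; this step lies inside that span.

Between B3LYP-D3(BJ)/def2-SVP and B3LYP-D3(BJ)/def2-TZVP the class's median move is small, -0.1 kcal/mol: on a next step of this class computed alike it is the allowance that counts: 0.8 kcal/mol around the barrier at B3LYP-D3(BJ)/def2-SVP with the median added, as in eight of ten or more of these steps.

For this step the sum is 24.9 kcal/mol and the barrier at B3LYP-D3(BJ)/def2-TZVP 24.8 kcal/mol: 0.1 kcal/mol apart, within the allowance.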